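`COC(=O)Oc1cnc[c:3]([N:2]=[N+:8]=[N-:9])[n:7]1`

What has to be known before a barrier can be trusted? Begin with the drawing, which asks for no calculation at all. The six-membered ring holds two nitrogen atoms. C3 carries the azide group through N2, and the chain runs on through N8 to the end atom N9. Next to C3 in the ring stands N7, and on its other side N7 is bonded to the ring carbon that bears the methyl carbonate group. The step as drawn is `COC(=O)Oc1cnc[c:3]([N:2]=[N+:8]=[N-:9])[n:7]1>>COC(=O)Oc1cnc[c:3]2[n:2][n:8][n:9][n:7]12`. As drawn, from left to right, this step is an azide-tetrazole ring closure.

What must change? N7-N9 forms. The product has a five-membered ring fused to the six-membered one, and the formal charges drawn on N8 and N9 are gone.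

Where do the structures behind any energy come from? The saddle point and the minima on both sides were optimised at B3LYP-D3(BJ)/def2-SVP, and every other level here is a single point on those structures. Three questions stand open. How high is the barrier to closing N7-N9? How far does that number differ from level to level? And what separates the two ends of the path? The level is B3LYP-D3(BJ)/def2-SVP in the gas phase, the energies are given in electronic energy and a barrier is counted from the reactant at its lowest located minimum, unless something else is named.

For the height of the saddle point, the calculation finds a barrier that comes to 24.8 kcal/mol above the reactant at its lowest located minimum, in electronic energy at B3LYP-D3(BJ)/def2-SVP in the gas phase. A second witness is called, and it reports a barrier that comes to 26.5 kcal/mol above the reactant at its lowest located minimum, in electronic energy at B3LYP/def2-SVP//B3LYP-D3(BJ)/def2-SVP in the gas phase. Three further levels remain to be heard. The next of them assigns a barrier that comes to 28.3 kcal/mol above the reactant at its lowest located minimum, in electronic energy at M06-2X/def2-TZVP//B3LYP-D3(BJ)/def2-SVP in the gas phase. Then comes a barrier that comes to 24.5 kcal/mol above the reactant at its lowest located minimum, in electronic energy at ωB97M-V/def2-TZVP//B3LYP-D3(BJ)/def2-SVP in the gas phase. The last witness reports a barrier that comes to 26.6 kcal/mol above the reactant at its lowest located minimum, in electronic energy at ωB97X-D/def2-TZVP//B3LYP-D3(BJ)/def2-SVP in the gas phase.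

Now the two ends of the path, and the same witnesses in the same order. The first entry is a reaction energy of 8.0 kcal/mol between the reactant and the product, each at its lowest located minimum, in electronic energy at B3LYP-D3(BJ)/def2-SVP in the gas phase. Beside it stands a reaction energy of 9.4 kcal/mol between the reactant and the product, each at its lowest located minimum, in electronic energy at B3LYP/def2-SVP//B3LYP-D3(BJ)/def2-SVP in the gas phase. The third entry is a reaction energy of 4.8 kcal/mol between the reactant and the product, each at its lowest located minimum, in electronic energy at M06-2X/def2-TZVP//B3LYP-D3(BJ)/def2-SVP in the gas phase. Then comes a reaction energy of 2.2 kcal/mol between the reactant and the product, each at its lowest located minimum, in electronic energy at ωB97M-V/def2-TZVP//B3LYP-D3(BJ)/def2-SVP in the gas phase. The last entry is a reaction energy of 3.9 kcal/mol between the reactant and the product, each at its lowest located minimum, in electronic energy at ωB97X-D/def2-TZVP//B3LYP-D3(BJ)/def2-SVP in the gas phase.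

A careful reader still wants each barrier set against the level of the optimisation, with direction and size stated. What does the dispersion term contribute? At B3LYP-D3(BJ)/def2-SVP, in electronic energy, the D3(BJ) dispersion term lowers the barrier, counted from the reactant at its lowest located minimum, by 1.7 kcal/mol. Turning to the remaining levels, in electronic energy in the gas phase, the change from B3LYP-D3(BJ)/def2-SVP to M06-2X/def2-TZVP//B3LYP-D3(BJ)/def2-SVP raises the barrier, counted from the reactant at its lowest located minimum, by 3.5 kcal/mol. Next, in electronic energy in the gas phase, the change from B3LYP-D3(BJ)/def2-SVP to ωB97M-V/def2-TZVP//B3LYP-D3(BJ)/def2-SVP moves the barrier, counted from the reactant at its lowest located minimum, by 0.3 kcal/mol: the two values count as about the same. Finally, in electronic energy in the gas phase, the change from B3LYP-D3(BJ)/def2-SVP to ωB97X-D/def2-TZVP//B3LYP-D3(BJ)/def2-SVP raises the barrier, counted from the reactant at its lowest located minimum, by 1.8 kcal/mol.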